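Here is my step, as drawn: `COB(OC)[C@@H]1C[C@@H:7]2[N:4]=[N:6][C@@:9]1(C)[N:1]=[N:8]2>>COB(OC)[C@@H]1C[CH:7]=[N:4][N:6]=[C:9]1C.[N:8]#[N:1]`. The forecaster pictured a bicyclic adduct about to expel its dinitrogen bridge. As drawn, from left to right, this step is a retro-Diels-Alder loss of dinitrogen from the bicyclic adduct of an azine and an alkene.

I read the drawing atom by atom. C9 carries a methyl group. C7 carries a hydrogen. N1 and N8 make the bridge between C9 and C7. N4 and N6 make a second link between those carbons. The reactant holds a six-membered ring, and the product keeps a six-membered ring. The drawn changes are clear to me. C9-N1 breaks. N8-C7 breaks. C7-N4 rises to a double bond. C9-N6 rises to a double bond. N4-N6 drops to a single bond. N1-N8 rises to a triple bond.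

Now the forecast, step by step. The forecaster reasoned that dinitrogen would be an exceptionally stable fragment to release. It expected a strongly exergonic step with a low free energy barrier. The forecaster reasoned that the bond from quaternary C9 to N1 would be weaker than the bond from tertiary C7 to N8. It expected C9-N1 to be the longer of the two at the transition state. The forecaster reasoned that a strongly downhill step with a low barrier would have an early transition state, close to the reactant. It expected both bonds to be stretched only modestly at that point.

I turn to the calculation, and I begin with the energy. What follows is free energy (harmonic, 1 atm) at M06-2X/def2-TZVP on geometries from B3LYP-D3(BJ)/def2-SVP in the gas phase, with each barrier counted from the minimum at the reactant end of the path, wherever nothing else is named. The climb comes out as an 8.2 kcal/mol barrier at M06-2X/def2-TZVP//B3LYP-D3(BJ)/def2-SVP in the gas phase, in free energy (harmonic, 1 atm), above the minimum at the reactant end of the path. The blind forecast of 17.0 kcal/mol for the barrier in free energy (harmonic, 1 atm) above the minimum at the reactant end of the path at M06-2X/def2-TZVP//B3LYP-D3(BJ)/def2-SVP in the gas phase turned out 8.8 kcal/mol too high. Across the whole step, the calculation has a reaction energy of -48.3 kcal/mol at M06-2X/def2-TZVP//B3LYP-D3(BJ)/def2-SVP in the gas phase, in free energy (harmonic, 1 atm), between the minima at the two ends of the path.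

Now the geometry, one bond at a time. The path opens with C9-N1 measuring 1.49 Å at the reactant end of the path, and the saddle point has C9-N1 measuring 1.83 Å at the transition state. The forecast of 2.15 Å for C9-N1 turned out 0.32 Å too long. I move to the other breaking bond. The optimised structures give N8-C7 measuring 1.48 Å at the reactant end of the path, and then N8-C7 measuring 1.77 Å at the transition state. The forecast of 2.08 Å for N8-C7 turned out 0.31 Å too long. I set the pair side by side. C9-N1 at the transition state, 1.83 Å, is longer than N8-C7, 1.77 Å.

What motion carries the molecule over the top? The saddle point has a single imaginary frequency of 528i cm-1. Of the stretching of the two breaking bonds in the imaginary mode, C9-N1 makes up 48%. The path has a single stage.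

I still need the electronic picture. By bond order is meant the Wiberg bond order in the IAO basis, by charge the IAO charge, at B3LYP-D3(BJ)/def2-SVP. I begin with the bridge nitrogens, and the calculation has N1 with a charge of -0.11 e at the reactant end of the path and N1 with a charge of -0.06 e at the transition state. Its partner shows N8 with a charge of -0.11 e at the reactant end of the path and N8 with a charge of -0.05 e at the transition state.

Then the bonds at the saddle point. The two breaking bonds show a bond order of 0.54 for C9-N1 and a bond order of 0.60 for N8-C7. The departing pair has a bond order of 2.33 for N1-N8. In the ring I find a bond order of 1.26 for C9-N6, a bond order of 1.27 for C7-N4 and a bond order of 1.53 for N4-N6.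

How far along is the step at this point? C9-N1 has covered 43% of the way to its product bond order. N8-C7 has covered 39% of the way to its product bond order. On average the two breaking bonds stand at 41% of their change in bond order. The calculation also assigns a synchronicity of 0.95 at the transition state. At the transition state, C9-N1 and N8-C7 are about equally far along. The blind forecast that the transition state would be early does not hold: this is a central transition state.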